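Let us start with what the drawing shows. The reactant `C[C:8]1=[N:3][O:1][C:5]([CH3:4])(O)C1` is a five-membered ring. C5 carries a hydroxyl group and the methyl carbon C4, and it is bonded to the ring oxygen O1. O1 is bonded to N3, and N3 is doubly bonded to C8, which carries a methyl group of its own. A methylene group links C8 and C5 on the other side of the ring. In the product `C[C:8]1([CH3:4])C[C-:5](O)[O+:1]=[N:3]1` the methyl carbon C4 sits on C8, so C8 bears two methyl groups. C5 is drawn with a negative charge and O1 with a positive one. Written with labels, the step is `C[C:8]1=[N:3][O:1][C:5](O)([CH3:4])C1>>C[C:8]1([CH3:4])C[C-:5](O)[O+:1]=[N:3]1`. Two bonds change as drawn: C5-C4 breaks and C4-C8 forms. The reacting atoms close a ring of four at the transition state.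

What would one expect from this alone? The forecaster reasoned that C5 and C8 are not neighbours, so the methyl group would have to come off C5 almost as a free fragment. It expected C5-C4 to lengthen ahead of the closing of C4-C8. It therefore expected a path in two stages through one transition state. The forecaster judged the charge-separated product to be a poor one, so the transition state should sit late. The forecaster thought that the barrier should be of the order of the cost of tearing a methyl group off a saturated carbon.

Now we walk along the path. We need two conventions on the board: by bond order is meant the Wiberg bond order in the IAO basis, and the level is B3LYP-D3(BJ)/def2-SVP in the gas phase and the energies are given in electronic energy, unless something else is named; a barrier is counted from the minimum at the reactant end of the path.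

We look at the methyl carbon between its two partners, near the start of the stretch. 25% into the stretch of the path in which the bonds change, the electronic energy at B3LYP-D3(BJ)/def2-SVP in the gas phase stands at 54.1 kcal/mol above the minimum at the reactant end of the path; C4-C8 is 2.45 Å long (bond order 0.05), C5-C4 is 2.00 Å long (0.77).

Next we ask where the top of the path lies. The calculation places it like this: the transition state comes at 66% of the stretch of the path in which the bonds change. On the position, the blind forecast that the transition state would be late holds: judged by how far the bond changes have come, the transition state is late.

How high is the top? The calculation gives an 80.9 kcal/mol barrier in electronic energy above the minimum at the reactant end of the path at B3LYP-D3(BJ)/def2-SVP in the gas phase. On the same geometries it gives an 84.9 kcal/mol barrier in electronic energy above the minimum at the reactant end of the path at ωB97M-V/def2-TZVP//B3LYP-D3(BJ)/def2-SVP in the gas phase. On the height, the blind forecast of 68.0 kcal/mol for the barrier in electronic energy above the minimum at the reactant end of the path at B3LYP-D3(BJ)/def2-SVP in the gas phase was 12.9 kcal/mol too low.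

Then comes the question of how the two bonds share the stretch. For the bond that is given up, C5-C4 reaches half of its change at 51% of the stretch of the path in which the bonds change. For the bond that is made, C4-C8 reaches half of its change at 66% of that stretch. On the sequence, the blind forecast that C5-C4 would change before C4-C8 along the path has the numbers leaning in its favour: they put C5-C4 ahead, though not by enough on every measure for a firm call. On the shape of the path, the forecast that the path would run in two stages does not hold: the path runs in one stage.

We end at the product side of the stretch, again with the methyl carbon and its distances to C5 and C8. 97% into the stretch of the path in which the bonds change, the electronic energy at B3LYP-D3(BJ)/def2-SVP in the gas phase stands at 66.0 kcal/mol above the minimum at the reactant end of the path; C4-C8 is 1.70 Å long (bond order 0.89), C5-C4 is 2.54 Å long (0.04).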